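`COC(=O)[C:6]1=[C:2](CC#N)[CH2:4][N:1]=[N:7][CH2:5]1`

Which bonds have to be broken and which made at C4, N1, C5 and N7 in `COC(=O)[C:6]1=[C:2](CC#N)[CH2:4][N:1]=[N:7][CH2:5]1>>COC(=O)[C:6]([C:2](CC#N)=[CH2:4])=[CH2:5].[N:1]#[N:7]`?

As drawn, from left to right, this step is a retro-Diels-Alder loss of dinitrogen from a 3,6-dihydropyridazine to a diene.

What is the starting molecule? It is a six-membered ring of C6, C2, C4, N1, N7 and C5, with a double bond between C6 and C2 and another between N1 and N7. C4 and C5 are methylene carbons, each joined to one ring nitrogen.

Which bonds are lost at the nitrogens? Two bonds break: C4-N1 and C5-N7. The pair N1 and N7 comes away as dinitrogen, and N7-N1 rises to a triple bond.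

What happens in the carbon chain? C4-C2 rises to a double bond, C6-C5 rises to a double bond, and C2-C6 drops to a single bond. The four carbons C4, C2, C6 and C5 make up the diene, with C4 and C5 as its methylene ends.

What sits on the inner carbons? C6 carries the ester group through its carbonyl carbon, and C2 carries the cyanomethyl group.

The geometries are those optimised in the gas phase, and a solvent model enters by single-point energies on them; each barrier stands above the reactant at its lowest located minimum; every barrier here is an electronic energy at B3LYP-D3(BJ)/def2-SVP. In the gas phase this step's barrier is 10.9 kcal/mol; in a conductor-like polarizable continuum model of toluene it is 11.5 kcal/mol, and the shift is +0.6 kcal/mol. Among the steps counted for the class, 345 in all, this change of medium moves the barrier by +1.0 kcal/mol in the median; +0.5 kcal/mol to +1.2 kcal/mol covers eight of ten steps; this step is one of the counted; it lies within that span. As for a further step of this class, the class's rule gives that step's barrier in the conductor-like model of toluene as the one in the gas phase plus 1.0 kcal/mol; the margin that goes with the estimate is 0.5 kcal/mol (so far does the span reach from its median); the margin takes up the spread of the shift: how near a continuum model comes to a real solvent is another matter. For the step at hand, 10.9 kcal/mol plus 1.0 kcal/mol gives 11.9 kcal/mol; the calculation in the conductor-like model of toluene gives 11.5 kcal/mol; the two lie 0.4 kcal/mol apart, inside the margin; without the 1.0 kcal/mol of the rule the gap is 0.6 kcal/mol.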